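Which bonds change in the reaction `Cl[C:6]1=[CH:13][CH2:11][CH2:1][CH:4]=[CH:3]1.CN1C(=O)[CH:8]=[CH:2]C1=O>>Cl[c:6]1[cH:13][cH:11][cH:1][cH:4][cH:3]1.CN1C(=O)[CH2:8][CH2:2]C1=O`, and how high is the barrier of this step?

The molecule `Cl[C:6]1=[CH:13][CH2:11][CH2:1][CH:4]=[CH:3]1` is a six-membered ring with chlorine on C6, and the neighbours of C6 in the ring are C13 and C3. The carbons that give up hydrogen are C11 and C1, two adjacent methylene carbons; beyond the ring carbons they carry only hydrogen, with H11 on C11 and H1 on C1. C13 stands next to C11 and C4 next to C1, and each belongs to a ring double bond: C6-C13 and C4-C3. In `CN1C(=O)[CH:8]=[CH:2]C1=O` the receiving carbons C8 and C2 are joined by a double bond, and each bears one hydrogen and a carbonyl group. The two carbonyl groups are linked through a nitrogen carrying a methyl group, and the ring closed in this way has five members.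

As drawn, from left to right, this step is a transfer of two hydrogens from a dihydroarene to an alkene, drawn as one step.

H11 passes from C11 to C8: H11-C11 breaks and H11-C8 forms. H1 passes from C1 to C2: C1-H1 breaks and H1-C2 forms. C8-C2 drops to a single bond. In the six-membered ring, C11-C1, C11-C13, C1-C4 and C3-C6 gain double-bond character, while C6-C13 and C4-C3, drawn double in the reactant, become bonds of a benzene ring. What is new is chlorobenzene, `Cl[c:6]1[cH:13][cH:11][cH:1][cH:4][cH:3]1`, with one hydrogen each on C11 and C1, and the saturated imide `CN1C(=O)[CH2:8][CH2:2]C1=O`, whose C8 and C2 each bear two hydrogens.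

On geometries from B3LYP-D3(BJ)/def2-SVP throughout: electronic energies in the gas phase, with barriers from the separated molecules. At M06-2X/def2-TZVP this step's barrier is 25.5 kcal/mol, at ωB97M-V/def2-TZVP 26.6 kcal/mol: a move by +1.1 kcal/mol. Its class, 32 steps computed alike, has a median of +1.3 kcal/mol for that change, with eight of ten from +0.9 kcal/mol to +1.7 kcal/mol: this step lies inside that span. For a next step of this class computed alike: add the class's median to the barrier at M06-2X/def2-TZVP and allow for 0.4 kcal/mol: in eight of ten or more of these steps the sum lay that near the barrier at ωB97M-V/def2-TZVP. On this step itself 25.5 kcal/mol with the median added gives 26.8 kcal/mol, 0.2 kcal/mol from the 26.6 kcal/mol at ωB97M-V/def2-TZVP: within that allowance; taken as it is, the barrier at M06-2X/def2-TZVP misses that at ωB97M-V/def2-TZVP by 1.1 kcal/mol; this step is itself among the 32 steps counted.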